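`[CH:6]#[N+:7][CH2-:1].Fc1cc(F)cc(C[C:3]#[CH:5])c1`

The alkyne carries two different groups on its reacting carbons: C5 is a terminal carbon with one hydrogen, and C3 bears a methylene group that links it to a phenyl ring with two fluorine atoms. In the other molecule, N7 carries the formal positive charge and stands between C6, a carbon with one hydrogen, and C1, a methylene end with the formal negative charge. The reaction as drawn is `[CH:6]#[N+:7][CH2-:1].Fc1cc(F)cc(C[C:3]#[CH:5])c1>>Fc1cc(F)cc(C[C:3]2=[CH:5][CH2:1][N:7]=[CH:6]2)c1`. The step drawn here, read from left to right, is a 1,3-dipolar cycloaddition of a nitrile ylide to an alkyne. Two new bonds form, C6-C3 and C1-C5, and they close a five-membered ring of C3, C5, C1, N7 and C6. C3-C5, a triple bond in the alkyne, is a double bond in the product, and C6-N7 likewise goes from a triple bond to a double bond.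

The saddle point and the minima on both sides were optimised at B3LYP-D3(BJ)/def2-SVP, and each other level here is a single point on those structures. How high is the barrier at the level of the optimisation, and what is the reaction energy? How far do these numbers differ from level to level?

The level is B3LYP-D3(BJ)/def2-SVP in the gas phase, the energies are given in electronic energy and a barrier is counted from the separated molecules, unless something else is named. For the joining of the two molecules, the calculation gives a barrier of 5.5 kcal/mol in electronic energy above the separated molecules at B3LYP-D3(BJ)/def2-SVP in the gas phase. The step as a whole carries a reaction energy of -92.8 kcal/mol in electronic energy between the separate, relaxed molecules of the two sides at B3LYP-D3(BJ)/def2-SVP in the gas phase.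

Two of the single points keep the basis set of the optimisation. One of them yields a barrier of 4.3 kcal/mol in electronic energy above the separated molecules at PBE0-D3(BJ)/def2-SVP//B3LYP-D3(BJ)/def2-SVP in the gas phase. For the whole step, it yields a reaction energy of -103.5 kcal/mol in electronic energy between the separate, relaxed molecules of the two sides at PBE0-D3(BJ)/def2-SVP//B3LYP-D3(BJ)/def2-SVP in the gas phase. Set beside the starting barrier, in electronic energy in the gas phase, the change from B3LYP-D3(BJ)/def2-SVP to PBE0-D3(BJ)/def2-SVP//B3LYP-D3(BJ)/def2-SVP lowers the barrier, counted from the separated molecules, by 1.2 kcal/mol.

The second single point of this pair yields a barrier of 7.8 kcal/mol in electronic energy above the separated molecules at ωB97X-D/def2-SVP//B3LYP-D3(BJ)/def2-SVP in the gas phase. Its figure for the whole step is a reaction energy of -100.3 kcal/mol in electronic energy between the separate, relaxed molecules of the two sides at ωB97X-D/def2-SVP//B3LYP-D3(BJ)/def2-SVP in the gas phase. Here too the starting barrier is the reference: in electronic energy in the gas phase, the change from B3LYP-D3(BJ)/def2-SVP to ωB97X-D/def2-SVP//B3LYP-D3(BJ)/def2-SVP raises the barrier, counted from the separated molecules, by 2.3 kcal/mol.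

The remaining level brings a different basis set. The saddle point there comes out with a barrier of 6.7 kcal/mol in electronic energy above the separated molecules at M06-2X/6-311+G(d,p)//B3LYP-D3(BJ)/def2-SVP in the gas phase. The whole step carries a reaction energy of -93.0 kcal/mol in electronic energy between the separate, relaxed molecules of the two sides at M06-2X/6-311+G(d,p)//B3LYP-D3(BJ)/def2-SVP in the gas phase. Against the starting barrier once more, in electronic energy in the gas phase, the change from B3LYP-D3(BJ)/def2-SVP to M06-2X/6-311+G(d,p)//B3LYP-D3(BJ)/def2-SVP raises the barrier, counted from the separated molecules, by 1.2 kcal/mol.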